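`CC(=O)O[C:6]1=[C:8](C)[CH2:4][O:2][C:7](=O)[CH2:9]1>>CC(=O)O[C:6]([C:8](C)=[CH2:4])=[CH2:9].O=[C:7]=[O:2]`

`CC(=O)[C:6]1=[C:8](C)[CH2:4][O:2][C:7](=O)[CH2:9]1>>CC(=O)[C:6]([C:8](C)=[CH2:4])=[CH2:9].O=[C:7]=[O:2]`

As drawn, from left to right, either reaction is a retro-hetero-Diels-Alder loss of carbon dioxide from a 3,6-dihydro-2-pyranone to a diene.

One swap separates the two: the acetoxy member has an acetoxy group on C6, joined through its single-bonded oxygen, and the acetyl member has an acetyl group on C6, joined through its carbonyl carbon. Everything else is shared. Each reactant is a six-membered ring of C6, C8, C4, O2, C7 and C9, with C6-C8 as the ring double bond. C8 carries a methyl group, C4 and C9 are methylene carbons, O2 is the ring oxygen, and C7 is the carbonyl carbon of the cyclic ester. In both members C9-C7 and C4-O2 break, and no new bond forms between atoms that started apart. In the same step C9-C6 rises to a double bond, C8-C4 rises to a double bond, C6-C8 drops to a single bond, and O2-C7 rises to a double bond. Note the position: the varied group sits on C6, an atom that neither gains nor loses a neighbour, right next to C9, the carbon that loses C7. The products are carbon dioxide, made of C7, O2 and the carbonyl oxygen on C7, and an open-chain diene that keeps the methyl group on C8 and the acetoxy or acetyl group on C6.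

Either member's barrier starts from the reactant at its lowest located minimum; at 1.0 kcal/mol or less a gap counts as too close to call; both kinds of energy rest on the geometries computed at B3LYP-D3(BJ)/def2-SVP, and the harmonic frequencies are computed there too; the level B3LYP-D3(BJ)/def2-SVP and the gas phase apply to every barrier here; for the free energies every molecule counts as an ideal gas at 1 atm and 298.15 K.

In electronic energy one finds a barrier of 39.4 kcal/mol for the acetoxy member and of 42.1 kcal/mol for the acetyl member: the acetoxy member has the lower barrier, by 2.7 kcal/mol.

In free energy the calculation gives 37.3 kcal/mol for the acetoxy member and 40.6 kcal/mol for the acetyl member, a gap of 3.3 kcal/mol with the acetoxy member as the lower.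

Going from electronic energy to free energy, the barrier of the acetoxy member moves by -2.1 kcal/mol, that of the acetyl member by -1.5 kcal/mol; the gap, the acetyl member's barrier less the acetoxy member's, goes from +2.7 kcal/mol to +3.3 kcal/mol: a move of 0.6 kcal/mol.

Over 387 counted pairs, made of 306 reactions of this class, a gap moves by 0.5 kcal/mol in the median where a barrier moves by 2.1 kcal/mol (sizes alone), and by 1.1 kcal/mol or less in eight pairs of ten; 267 of the pairs have a gap that is called in electronic energy: in free energy the order is kept in 242 of these, turned round in 1 and too close to call in 24; the count takes in this pair too.

Turning to a further pair of the class, the gap in electronic energy stands for the gap in free energy, give or take 1.1 kcal/mol in eight cases of ten; the barriers themselves move at least twice as far: 2.1 kcal/mol in the median against 0.5 kcal/mol; these numbers are on the change of the kind of energy alone, not on how true the harmonic treatment is.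

This pair's gap moves by 0.6 kcal/mol, within the allowance of 1.1 kcal/mol; the acetoxy member has the lower barrier in electronic energy and in free energy alike: the order holds.

How often such an estimate holds was counted on some computed cases of the class; for further cases it may hold less often.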